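`C[Si](C)(C)C[N:5]=[N+:7]=[N-:3].C[C:9]#[C:8]Br`

The ring of five atoms in which the bonds change runs N5, N7, N3, C8, C9 and back to N5: three nitrogens from one molecule, two carbons from the other. The whole change is `C[Si](C)(C)C[N:5]=[N+:7]=[N-:3].C[C:9]#[C:8]Br>>C[Si](C)(C)C[n:5]1[n:7][n:3][c:8](Br)[c:9]1C`. The three nitrogens belong to the azide `C[Si](C)(C)C[N:5]=[N+:7]=[N-:3]`, an unbranched chain of N5, N7 and N3. As drawn, N7 carries a formal positive charge and N3, the end of the chain, a formal negative charge, while N5 is neutral and bears the one substituent of the chain. That substituent is a methylene group, and the methylene carbon is bonded to a silicon atom with three methyl groups, so the silicon stands two bonds away from N5. The two carbons belong to the alkyne `C[C:9]#[C:8]Br`, which has its triple bond between C9 and C8. C9 bears a methyl group and C8 a bromine atom. The reaction joins the two ends of the azide chain to the two alkyne carbons: N5-C9 forms between the substituted nitrogen and the methyl-bearing carbon, and N3-C8 forms between the chain-end nitrogen and the bromine-bearing carbon, in the same step. Two bonds form and none breaks. N5-N7, N7-N3 and C9-C8 remain as ring bonds of reduced order. The product `C[Si](C)(C)C[n:5]1[n:7][n:3][c:8](Br)[c:9]1C` is a neutral triazole, a five-membered ring with three adjacent nitrogens and two adjacent carbons. Every group stays on the atom that carried it in the reactants. N5 keeps the methylene group with its silicon and three methyl groups, C9 keeps the methyl group, and C8 keeps the bromine atom. N7 and N3 are ring nitrogens with no substituent. The methyl-bearing C9 is the ring neighbour of N5, and the bromine-bearing C8 is the ring neighbour of N3.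

For this reaction's class there is a card, counted over 56 reactions that we computed ourselves; as drawn, each is a 1,3-dipolar cycloaddition of an azide to an alkyne, and each has a path that joins its two ends; all of them pair an azide with an internal alkyne or ethyne. Energies are electronic energies at ωB97M-V/def2-TZVP//B3LYP-D3(BJ)/def2-SVP in the gas phase; a barrier counts from the separated molecules. The card's barriers have a median of 20.0 kcal/mol; eight of ten lie between 15.1 kcal/mol and 21.6 kcal/mol. The card's test on itself: each member is left out in turn and given the median of the others; the mean absolute error is 2.0 kcal/mol, and 75% of the estimates lie within two kcal/mol. Left out in its turn, this reaction is given 19.9 kcal/mol. Calculated, the barrier is 20.7 kcal/mol. Against the card's middle eight tenths this barrier lies inside the span. At 0.8 kcal/mol too low, the estimate's miss is smaller than the card's mean error of 2.0 kcal/mol. At the saddle point, N5-C9 measures 2.15 Å to 2.30 Å in eight of ten of the card's reactions, 2.23 Å by the card's estimate and 2.23 Å in the calculation; N3-C8 measures 2.12 Å to 2.25 Å in eight of ten of the card's reactions, 2.16 Å by the card's estimate and 2.20 Å in the calculation. Judged by how far the bond changes have come, the transition state is early.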